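`COC(=O)[C:9]1=[CH:2][CH:1]=[CH:6][CH2:3][S:7]1>>COC(=O)[C:9](/[CH:2]=[CH:1]\[CH:6]=[CH2:3])=[S:7]`

`C1CCC([C:9]2=[CH:2][CH:1]=[CH:6][CH2:3][S:7]2)C1>>C1CCC([C:9](=[S:7])/[CH:2]=[CH:1]\[CH:6]=[CH2:3])C1`

The pair shown is made of two reactions of a single class: from left to right as drawn, a six-electron ring opening of a 2H-thiopyran, in which the bond from sulfur to the saturated ring carbon breaks, to an open-chain thiocarbonyl compound with a cis middle double bond each time.

The one change between the two structures is a single group: a methoxycarbonyl group in the methoxycarbonyl member, a cyclopentyl ring in the cyclopentyl member. On the left-hand side of each reaction stands a six-membered ring of five carbons and one sulfur, with two double bonds in the ring. Reading round it, S7 is joined to C9 and to the saturated C3, C9 is double-bonded to C2, and C1 is double-bonded to C6. On the right-hand side an open chain stands in place of the ring, with sulfur at one end and a methylene end at the other. The bonds change alike in both members. S7-C3 breaks, and that link between the chain ends is gone. S7-C9, C3-C6 and C1-C2 each rise to a double bond. C2-C9 and C6-C1 each drop to a single bond. On both sides the changed group stands directly on C9, an atom whose bonds change: on the left C9 is the ring carbon bonded to S7, and on the right it is the thiocarbonyl carbon.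

The four reaction energies are electronic energies, computed for the gas phase; one definition serves both members: right-hand side less left-hand side, taken between the reactant and the product, each at its lowest located minimum; which member has the lower, that is the more negative, reaction energy is said only for differences above 1.0 kcal/mol; structures are not part of the comparison: reactants and products are those optimised at B3LYP-D3(BJ)/def2-SVP for both levels.

The methoxycarbonyl member's reaction energy at M06-2X/def2-TZVP amounts to 24.2 kcal/mol, the cyclopentyl member's to 19.8 kcal/mol, so that the cyclopentyl member lies 4.4 kcal/mol lower.

At ωB97M-V/def2-TZVP, 25.3 kcal/mol is computed as the reaction energy of the methoxycarbonyl member, 20.6 kcal/mol as that of the cyclopentyl member; the two differ by 4.7 kcal/mol, with the cyclopentyl member the lower.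

Run the cyclopentyl member's reaction forwards and the methoxycarbonyl member's backwards, on paper: the energy of that exchange is the cyclopentyl member's reaction energy less the methoxycarbonyl member's.

The step from M06-2X/def2-TZVP to ωB97M-V/def2-TZVP changes the reaction energy of the methoxycarbonyl member by +1.1 kcal/mol and that of the cyclopentyl member by +0.8 kcal/mol; the difference was -4.4 kcal/mol and becomes -4.7 kcal/mol: a change of 0.3 kcal/mol.

For 263 pairs from 242 reactions of the class, by size, reaction energies shift by 1.4 kcal/mol in the median and differences change by 0.3 kcal/mol; eight in ten differences change by no more than 0.5 kcal/mol; of 221 pairs with a lower member at M06-2X/def2-TZVP, that member is still the lower at ωB97M-V/def2-TZVP in 217, the other one in none, and the call is too close in 4; this pair is part of that count.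

Given a further pair from this class, estimate the difference at ωB97M-V/def2-TZVP by the one at M06-2X/def2-TZVP; eight times out of ten the two lie within 0.5 kcal/mol; the lower member stays the lower in 217 of 221 pairs that can be ranked; the 0.3 kcal/mol of a difference compares with 1.4 kcal/mol for a reaction energy on its own: at least double; the accuracy of either level is not what these counts test.

Held against that rule, this pair's difference changes by 0.3 kcal/mol, within the rule's 0.5 kcal/mol; and the cyclopentyl member keeps the lower reaction energy from M06-2X/def2-TZVP to ωB97M-V/def2-TZVP.

How often such an estimate holds was counted on some computed cases of the class; for further cases it may hold less often.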